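Let us read the two partners off the board, starting with `Cc1ccc([C:7]#[N+:9][CH2-:6])cc1`. C7 carries a benzene ring with a methyl group para to it, and C7 is triply bonded to N9. N9 bears a formal positive charge, and its other neighbour is C6, a methylene end with a formal negative charge. The other partner is `C[N:1]=[CH2:4]`. Here C4 is a methylene end, double-bonded to N1, and N1 carries a methyl group. Only hydrogens sit on C6 and C4, while the benzene ring sits on C7 and the methyl group on N1.

The drawn product is `Cc1ccc([C:7]2=[N:9][CH2:6][N:1](C)[CH2:4]2)cc1`. It holds a five-membered ring. Two bonds form, C7-C4 and C6-N1, while C4-N1 drops to a single bond and C7-N9 drops from a triple to a double bond. Those two new bonds tell us which atoms meet: C7 meets C4, and C6 meets N1. In the ring N1 stands between C4 and C6, and C7 stands between C4 and N9. The formal charges of the left side are gone from the drawn product.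

The step drawn here, read from left to right, is a 1,3-dipolar cycloaddition of a nitrile ylide to an imine.

We need our terms in place for the walk along the path. For the numbers ahead, unless something else is named, an energy here is an electronic energy at B3LYP-D3(BJ)/def2-SVP in the gas phase and a barrier is counted from the complex of the two partners. Likewise, charges are IAO charges and bond orders are Wiberg bond orders in the IAO basis.

On the calculated path we watch C7 with C4 and C6 with N1: once 26% of the stretch of the path in which the bonds change lies behind, the electronic energy at B3LYP-D3(BJ)/def2-SVP in the gas phase has come to 7.1 kcal/mol above the complex of the two partners; C7-C4 measures 2.51 Å (bond order 0.14), C6-N1 measures 2.68 Å (0.09).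

Where does the transition state lie? The transition state is reached at 45% of the stretch of the path in which the bonds change. For the saddle point we have a barrier of 9.0 kcal/mol in electronic energy above the complex of the two partners at B3LYP-D3(BJ)/def2-SVP in the gas phase. Beside it we set a barrier of 10.1 kcal/mol in electronic energy above the complex of the two partners at ωB97M-V/def2-TZVP//B3LYP-D3(BJ)/def2-SVP in the gas phase.

How far have the two forming bonds come at the transition state? Early or late is judged here by the bond orders: on average the two forming bonds have come 26% of their way at the transition state (early under 40%, late over 60%), which makes it early; the place on the way, in per cent of the stretch, is a second measure. The path runs in one stage.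

Do C7-C4 and C6-N1 change together or one after the other? Along the path C7-C4 and C6-N1 change together. Taking the two bonds singly, C7-C4 has made half of its change by 60% of the stretch of the path in which the bonds change, and C6-N1 has made half of its change by 63% of that stretch.

Past the saddle point we look again at C7-C4 and C6-N1: once 98% of the stretch of the path in which the bonds change lies behind, the electronic energy at B3LYP-D3(BJ)/def2-SVP in the gas phase has come to 42.1 kcal/mol below the complex of the two partners; C7-C4 measures 1.71 Å (bond order 0.91), C6-N1 measures 1.56 Å (0.94). The path goes on beyond the point at 98% of that stretch: the energy there is still 15.9 kcal/mol above the minimum at the product end of the path. The step as a whole has a reaction energy of -58.0 kcal/mol in electronic energy between the minima at the two ends of the path at B3LYP-D3(BJ)/def2-SVP in the gas phase.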